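What changes, atom by atom, in `C1CCC([C@:1]2([N+:5](=[O:6])[O-:7])CCC[CH2:8]2)C1>>[O:6]=[N:5][OH:7].C1CCC([C:1]2=[CH:8]CCC2)C1`, where one molecule becomes two?

H8-O7 is the one bond to be made; H8-C8 and C1-N5 are the two to be broken. As drawn, from left to right, this step is a five-centre loss of nitrous acid from a nitroalkane.

The reactant, `[O:6]=[N+:5]([O-:7])[C:1]1(C2CCCC2)CCC[CH2:8]1`, is a cyclopentane ring whose carbon C1 carries the nitro group through N5, with O6 and O7 as that group's oxygens. C1 also carries a second five-membered ring as a cyclopentyl substituent, and it has no hydrogen of its own. C8 is the ring methylene next to C1, and H8 is one of its two hydrogens. The nitro group is drawn with a formal positive charge on N5 and a formal negative charge on O7, and O7 is the oxygen that receives H8. On the product side stand two neutral molecules. One is nitrous acid, `[O:6]=[N:5][OH:7]`, in which O7 bears the former H8 and no atom has a formal charge. The other is `[CH:8]1=[C:1](C2CCCC2)CCC1`, a cyclopentene ring with the cyclopentyl group on C1 and a single hydrogen on C8. C8-C1 rises to a double bond, and this is the alkene of that ring.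

The level is B3LYP-D3(BJ)/def2-SVP in the gas phase, for geometries and harmonic frequencies too; throughout this class one molecule becomes two; both reaction energies are differences between the separate, relaxed molecules of the two sides, product side less reactant side; free energies are for ideal gases at 298.15 K, each species at 1 atm. This step has an electronic reaction energy of 25.9 kcal/mol; in free energy it stands at 8.8 kcal/mol: a correction of -17.1 kcal/mol. By itself the entropy term is -13.8 kcal/mol: each of the two products has translation and rotation of its own, where the one reactant had a single share; beside the entropy term stands -3.3 kcal/mol of zero-point energy and thermal enthalpy. Class aside, over 8,144 computed steps in which one molecule becomes two, none larger than 24 non-hydrogen atoms, around a median of -15.1 kcal/mol, four in five of the corrections lie from -17.1 kcal/mol to -13.3 kcal/mol; for a similar step of a class not counted here: take 15.1 kcal/mol off its electronic reaction energy; margin 2.0 kcal/mol. The margin is too narrow for some kinds of splitting, though, which take off about 18 kcal/mol. Within the class, over 66 counted steps, the correction has its median at -16.3 kcal/mol; -17.2 kcal/mol to -15.7 kcal/mol holds four of five; this step's own correction lies inside that range. The class's rule gives a further step's reaction energy in free energy as its electronic reaction energy less 16.3 kcal/mol, give or take 0.9 kcal/mol (how far that range reaches from its median); it is the correction's spread that the margin measures: how accurate the reaction energy is at this level is another matter. This step by the coarser rule: 10.8 kcal/mol, against 8.8 kcal/mol from the calculation, a gap of 2.0 kcal/mol, inside that rule's margin of 2.0 kcal/mol. By the class's median, 25.9 kcal/mol less 16.3 kcal/mol, the estimate for this step is 9.6 kcal/mol: a gap of 0.8 kcal/mol to the computed 8.8 kcal/mol, inside the class's margin of 0.9 kcal/mol; here the class's rule comes nearer.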